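Question: for the rearrangement of `N[C:6]1([N:5]=[C:8]=O)[NH:7]CC1=O` into `NC1=NC(=O)NCC1=O`, which bonds change, and how does the computed barrier respond when the level of theory is changed on the same set of optimised structures?

Answer. One bond has to be made and one has to be broken: N7-C8 forms and N7-C6 breaks. The labelled reaction is `N[C:6]1([N:5]=[C:8]=O)C(=O)C[NH:7]1>>N[C:6]1=[N:5][C:8](=O)[NH:7]CC1=O`. In the reactant, C6 is a ring carbon that carries an amino group, the isocyanate nitrogen N5 and the ring nitrogen N7. The carbon of the isocyanate group is C8, joined to N5 by a double bond. As N7 leaves C6 and attaches itself to C8, the atoms N5 and C8 are taken up into the ring, so the small ring of the reactant is enlarged by two members in the product. The drawn structures show two further changes. C8-N5 drops to a single bond. C6-N5 rises to a double bond. At the saddle point the reacting atoms N7, C8, N5 and C6 form a ring of four atoms.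

The saddle point and the minima on both sides of it were optimised at B3LYP-D3(BJ)/def2-SVP; each of the other levels is a single point on these structures. What does the climb to the saddle point cost, and what does the step give back at the product end? For the convention, energies are given in electronic energy at B3LYP-D3(BJ)/def2-SVP in the gas phase, unless something else is named, and a barrier is counted from the minimum at the reactant end of the path. At the geometry's own level the calculation finds a 20.7 kcal/mol barrier in electronic energy above the minimum at the reactant end of the path at B3LYP-D3(BJ)/def2-SVP in the gas phase. The step as a whole has a reaction energy in electronic energy between the minima at the two ends of the path at B3LYP-D3(BJ)/def2-SVP in the gas phase that comes to -36.1 kcal/mol.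

How much do these numbers move when the level changes? The levels are taken by their names, beginning with the one that keeps the basis set of the optimisation. There the saddle point stands at a 21.6 kcal/mol barrier in electronic energy above the minimum at the reactant end of the path at B3LYP/def2-SVP//B3LYP-D3(BJ)/def2-SVP in the gas phase. Against the geometry's own level, going from B3LYP-D3(BJ)/def2-SVP to B3LYP/def2-SVP//B3LYP-D3(BJ)/def2-SVP, in electronic energy in the gas phase, moves the barrier, counted from the minimum at the reactant end of the path, by 0.9 kcal/mol, which counts as about the same. For the two ends of the path this level yields a reaction energy in electronic energy between the minima at the two ends of the path at B3LYP/def2-SVP//B3LYP-D3(BJ)/def2-SVP in the gas phase that comes to -35.5 kcal/mol.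

Next come the two levels with the other basis set. One of them leads to a 22.2 kcal/mol barrier in electronic energy above the minimum at the reactant end of the path at M06-2X/def2-TZVP//B3LYP-D3(BJ)/def2-SVP in the gas phase. In the comparison, going from B3LYP-D3(BJ)/def2-SVP to M06-2X/def2-TZVP//B3LYP-D3(BJ)/def2-SVP, in electronic energy in the gas phase, raises the barrier, counted from the minimum at the reactant end of the path, by 1.5 kcal/mol. Its energy balance is a reaction energy in electronic energy between the minima at the two ends of the path at M06-2X/def2-TZVP//B3LYP-D3(BJ)/def2-SVP in the gas phase that comes to -33.0 kcal/mol.

The remaining level puts the climb at a 20.7 kcal/mol barrier in electronic energy above the minimum at the reactant end of the path at ωB97M-V/def2-TZVP//B3LYP-D3(BJ)/def2-SVP in the gas phase. It comes with a reaction energy in electronic energy between the minima at the two ends of the path at ωB97M-V/def2-TZVP//B3LYP-D3(BJ)/def2-SVP in the gas phase that comes to -32.0 kcal/mol. As for the shift, going from B3LYP-D3(BJ)/def2-SVP to ωB97M-V/def2-TZVP//B3LYP-D3(BJ)/def2-SVP, in electronic energy in the gas phase, moves the barrier, counted from the minimum at the reactant end of the path, by 0.0 kcal/mol, which counts as about the same.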